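`CO[B:3](OC)[C@H:5]1[CH:4]=[CH:2][CH:9]=[C:8]1c1ccncc1>>CO[B:3](OC)[C@@H:4]1[CH:5]=[C:8](c2ccncc2)[CH:9]=[CH:2]1`

`CO[B:3](OC)[C@@H:5]1[CH:4]=[CH:2][CH:9]=[C:8]1C(F)F>>CO[B:3](OC)[C@H:4]1[CH:5]=[C:8](C(F)F)[CH:9]=[CH:2]1`

The two reactions drawn here belong to one class: read from left to right, each is a [1,5]-sigmatropic shift of a boryl group around a cyclopentadiene ring.

What stays the same in both reactions is the ring and every atom that takes part in the shift. Each reactant is built on a five-membered carbon ring with two double bonds and a dimethoxyboryl group, whose boron carries two methoxy groups. The ring holds one saturated carbon, C5, which bears a hydrogen and B3. From C5 the ring runs through C4, C2, C9 and C8 and closes back on C5, with double bonds at C4-C2 and C9-C8.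

In the 4-pyridyl member and in the difluoromethyl member alike, B3-C4 forms and B3-C5 breaks. In the same step, C4-C2 drops to a single bond, C9-C8 drops to a single bond, C5-C8 rises to a double bond and C2-C9 rises to a double bond.

The one group that is changed stands on C8. The 4-pyridyl member has there a pyridine ring, joined through the carbon opposite its nitrogen. The difluoromethyl member has there a carbon bearing two fluorine atoms and one hydrogen. C8 itself makes and breaks no bond to boron: it is bonded directly to C5, the atom that gives up B3, and is one atom removed from C4, the atom that takes it up.

Each product is an isomer of its reactant, a cyclopentadiene ring that carries the dimethoxyboryl group on C4 and the varied group on C8.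

The kind of energy and the medium stay the same throughout: electronic energy, in the gas phase; two barriers that lie 1.0 kcal/mol or less apart count as too close to call; both levels use one set of geometries, optimised at B3LYP-D3(BJ)/def2-SVP; for either member a barrier is the height above the reactant at its lowest located minimum.

At B3LYP-D3(BJ)/def2-SVP the calculation gives 14.8 kcal/mol for the 4-pyridyl member and 17.2 kcal/mol for the difluoromethyl member; the gap is 2.4 kcal/mol, and the lower barrier is the 4-pyridyl member's.

The 4-pyridyl member comes to a barrier of 15.7 kcal/mol at B3LYP-D3(BJ)/def2-TZVP, the difluoromethyl member to one of 17.5 kcal/mol: the two lie 1.8 kcal/mol apart, and the 4-pyridyl member has the lower barrier.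

The change from B3LYP-D3(BJ)/def2-SVP to B3LYP-D3(BJ)/def2-TZVP moves the 4-pyridyl member's barrier by +0.9 kcal/mol and the difluoromethyl member's by +0.3 kcal/mol; the difluoromethyl member's barrier less the 4-pyridyl member's makes a gap of +2.4 kcal/mol before the change and of +1.8 kcal/mol after, a move of 0.6 kcal/mol.

For the 71 pairs counted in this class, which 53 reactions make up, barriers move by 0.8 kcal/mol in the median, gaps by 0.2 kcal/mol, each taken without its sign; in eight of ten pairs the gap moves by 0.5 kcal/mol at most; where the gap is called at B3LYP-D3(BJ)/def2-SVP, in 45 pairs, the order holds at B3LYP-D3(BJ)/def2-TZVP in 38, turns in none and is too close to call in 7; this pair is among those counted.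

When a further pair of the class is taken up, the estimate of the gap at B3LYP-D3(BJ)/def2-TZVP is the gap at B3LYP-D3(BJ)/def2-SVP, to within 0.5 kcal/mol in eight cases of ten; the barriers themselves move at least twice as far: 0.8 kcal/mol in the median against 0.2 kcal/mol; these numbers are on the change of level alone, not on how true either level is.

The gap of this pair moves by 0.6 kcal/mol, which lies beyond the 0.5 kcal/mol that covers eight cases of ten; and the order stands: the lower barrier is the 4-pyridyl member's at B3LYP-D3(BJ)/def2-SVP and at B3LYP-D3(BJ)/def2-TZVP.

How often such an estimate holds was counted on some computed cases of the class; for further cases it may hold less often.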